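Start with the groups drawn on the reacting atoms of this reaction: `[CH3:8][CH3:7].[H]/[N:3]=[CH:2]/C=C>>[CH2:8]=[CH2:7].C=C[CH2:2][NH2:3]`. In this step, as in every member of its class, a carbon-hydrogen bond forms, a hydrogen-nitrogen bond forms, two carbon-hydrogen bonds break, a carbon-carbon single bond becomes a double bond and a carbon-nitrogen double bond becomes a single bond; the members are steps that start from two molecules, all from a public data set and recomputed here. For the class it counts which bonds change and which of them share an atom, nothing else in the molecules; no member has more than 9 non-hydrogen atoms. What are you looking at on the left? `[CH3:8][CH3:7]` is ethane: C7 and C8 are its two carbons, each a methyl group whose only carbon neighbour is the other one, and H7 on C7 and H8 on C8 are the two hydrogens that are transferred. `[H]/[N:3]=[CH:2]/C=C` is an imine: C2 carries one hydrogen and a vinyl group, N3 carries one hydrogen, and the double bond of the vinyl group stands next to the C2-N3 double bond. Which atom takes which hydrogen? C2 takes H7 and N3 takes H8, so C7-H7 and C8-H8 break while H7-C2 and H8-N3 form. C7-C8 rises to a double bond, and C2-N3 drops to a single bond. At the saddle point the reacting atoms C2, N3, H8, C8, C7 and H7 form a ring of six atoms. What is new on the right? Ethene, `C=C`, has the new carbon-carbon double bond, and in allylamine, `C=C[CH2:2][NH2:3]`, C2 is a methylene carbon bearing the vinyl group and N3 is an amino nitrogen bearing two hydrogens. Gas phase, electronic energies, barriers from the separated molecules; the geometries come from B3LYP-D3(BJ)/def2-SVP. The barrier of this step: 49.0 kcal/mol at B3LYP/def2-SVP; 43.5 kcal/mol at B3LYP-D3(BJ)/def2-SVP; the move, -5.5 kcal/mol. Over 54 steps of the class, computed alike, that change has a median of -5.8 kcal/mol; its middle eight tenths run from -6.6 kcal/mol to -4.8 kcal/mol: this step lies inside that span. For a next step computed alike expect the barrier at B3LYP-D3(BJ)/def2-SVP within 1.0 kcal/mol of its barrier at B3LYP/def2-SVP plus the class's median: of the steps counted, eight of ten or more bear that out. Left as it stands, this step's 49.0 kcal/mol at B3LYP/def2-SVP lies 5.5 kcal/mol from its barrier at B3LYP-D3(BJ)/def2-SVP; the sum with the median, 43.2 kcal/mol, is 0.3 kcal/mol off, within the allowance. This step is one of the 54 steps counted.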